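`COc1cc(Nc2nc3cc[cH:7][c:5](-[c:4]4[c:6]([F:2])ccc[c:9]4[O:1]C(C)C)[c:3]3[o:10]2)cc(OC)c1OC`

How high is the barrier to the turn about C4-C5 in this molecule? The answer starts from the drawing: `COc1cc(Nc2nc3cc[cH:7][c:5](-[c:4]4[c:6]([F:2])ccc[c:9]4[O:1]C(C)C)[c:3]3[o:10]2)cc(OC)c1OC`. No bond forms or breaks: this is a turn around the bond linking two aromatic rings, through the plane. The bond C4-C5 joins a benzene ring to the benzene half of a benzoxazole, and these are the parts that swing past each other. Away from that bond, the carbon between the nitrogen and O10 of the benzoxazole carries an amino link to a trimethoxyphenyl group, and that group lies at the far end of the molecule. A neural network potential named OrbMol v2 provided both energies and geometries. The reading begins with the atoms that flank the moving bond. Around C4-C5, C9 bears an ether oxygen, C6 bears a fluorine, C7 bears a hydrogen and C3 belongs to a fused ring. The oxygen O1 carries an isopropyl group, and O10 is the ring oxygen bonded to C3. Going through the plane brings C6 past C7 and C9 past C3. The drawing alone leaves several questions open. How far do the rings swing against each other? Which atoms meet on each edge at the transition state? Does the bond C4-C5 stretch, and does the angle at C4 open? Do the forms before the turn and after the turn differ in energy?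

Take the swing of the rings first. The twist of one ring against the other moves from about 60° through 5° at the saddle to about 60°. The dihedral angle C6-C4-C5-C3 measures 177° in the transition state. The potential stands in for ωB97M-V/def2-TZVPD. Now the edges can be read in turn. On the edge where C6 faces C7, the closest contact at the saddle point is F2···H7 at 1.89 Å. On the edge where C9 faces C3, the closest contact at the saddle point is O1···O10 at 2.44 Å. The frame around the moving bond answers the next questions. The angle C9-C4-C5 goes from 121° through 126° at the transition state to 121°. C4-C5 moves from 1.48 Å before the turn to 1.51 Å in the transition state and to 1.48 Å after the turn. The energies come last, and they close the walk along the path. Gas-phase electronic energy is meant, counted from the starting form. The path from the form before the turn passes through a saddle point 18.2 kcal/mol above the start. The barrier comes from one initial conformer. End minus start is 0.3 kcal/mol, too little to call one the lower. The passage with C6 facing C3 was not computed.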